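Which bonds have to be made and which broken in `CO[C:3]1=[CH:4][C@@H:2]2[CH:11]=[CH:9][C@@:6]1(C)[C:8](=O)[O:7]2>>CO[c:3]1[c:6](C)[cH:9][cH:11][cH:2][cH:4]1.O=[C:8]=[O:7]`, and what stands on each side?

C6-C8 and C2-O7 have to break, and these two are all: the atoms joined on the right were already joined on the left. The step drawn here, read from left to right, is a retro-Diels-Alder loss of carbon dioxide from the bicyclic adduct of a 2-pyrone and an alkyne. On the left stands one molecule, a bicyclic lactone with two bridgeheads, C2 and C6. Three bridges join them: C3 and C4, with a double bond between them; C9 and C11, with a second double bond; and C8 and O7, the lactone link, in which C8 carries a carbonyl oxygen. C6 carries a methyl group beside its bonds to C3, C8 and C9. C2 carries a hydrogen beside its bonds to C4, C11 and O7. C3 carries a methoxy group, while C4, C9 and C11 each carry a hydrogen. On the right stand two molecules. One is carbon dioxide, made of C8, O7 and the carbonyl oxygen; O7-C8 rises to a double bond. The other is a benzene ring built from C3, C4, C2, C11, C9 and C6, and in it the methoxy group on C3 and the methyl group on C6 stand on neighbouring ring atoms.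

Each reaction energy is taken between the separate, relaxed molecules of the two sides; only the level of the energy changes: the geometries are those of B3LYP-D3(BJ)/def2-SVP; the energies are electronic, in the gas phase. For this step the calculation gives a reaction energy of -46.0 kcal/mol at B3LYP-D3(BJ)/def2-SVP and of -51.7 kcal/mol at B3LYP-D3(BJ)/def2-TZVP: a shift of -5.7 kcal/mol. Among the 367 steps counted for this class, shifts run from -6.1 kcal/mol to -4.8 kcal/mol in eight cases of ten, with a median of -5.2 kcal/mol; this step, one of those counted, lies inside that span. Given a further step of the class, its reaction energy at B3LYP-D3(BJ)/def2-SVP less 5.2 kcal/mol stands for the one at B3LYP-D3(BJ)/def2-TZVP, usually to within 0.9 kcal/mol (how far the span above reaches from its median); it is the shift's spread that the margin measures: how near either level comes to the true value is another matter. For this step the rule yields -46.0 kcal/mol less 5.2 kcal/mol, that is -51.2 kcal/mol, where B3LYP-D3(BJ)/def2-TZVP gives -51.7 kcal/mol; 0.5 kcal/mol apart, inside the margin.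

How often such an estimate holds was counted on some computed cases of the class; for further cases it may hold less often.

With the geometries unchanged, a better level, ωB97M-V/def2-TZVP, gives this step a reaction energy of -41.8 kcal/mol.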